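`Br[C:4]#[N+:2][O-:5].CC(C)(C)/[CH:3]=[CH:1]/[N+](=O)[O-]`

Two bonds have to be made in this step: C4-C1 forms, and O5-C3 forms. The partners are `Br[C:4]#[N+:2][O-:5]`, in which C4 carries the bromine and is joined through N2 to the terminal O5, and `CC(C)(C)/[CH:3]=[CH:1]/[N+](=O)[O-]`, in which C1 carries the nitro group and C3 the tert-butyl group. Joining C4 to C1 and O5 to C3 ties the three-atom chain of one molecule to the two alkene carbons of the other. In the drawn product `CC(C)(C)[C@H:3]1[O:5][N:2]=[C:4](Br)[C@@H:1]1[N+](=O)[O-]` the C4-N2 triple bond drops to a double bond and the C1-C3 double bond drops to a single bond. At the saddle point the reacting atoms form a ring of five atoms.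

The saddle point and the minima on both sides were optimised at B3LYP-D3(BJ)/def2-SVP in the gas phase; the remaining levels are single points on those structures. What is open is a matter of numbers. How high is the barrier of this cycloaddition, and by how much does the answer depend on the level that is asked? For what follows, energies are given in electronic energy at B3LYP-D3(BJ)/def2-SVP in the gas phase, unless something else is named, and a barrier is counted from the separated molecules.

The shifts are taken by level name, one after another. In the calculation, going from B3LYP-D3(BJ)/def2-SVP to M06-2X/6-31G(d)//B3LYP-D3(BJ)/def2-SVP, in electronic energy in the gas phase, raises the barrier, counted from the separated molecules, by 3.4 kcal/mol. With the other basis set, going from B3LYP-D3(BJ)/def2-SVP to M06-2X/def2-TZVP//B3LYP-D3(BJ)/def2-SVP, in electronic energy in the gas phase, raises the barrier, counted from the separated molecules, by 8.1 kcal/mol. Finally, going from B3LYP-D3(BJ)/def2-SVP to PBE0-D3(BJ)/def2-TZVP//B3LYP-D3(BJ)/def2-SVP, in electronic energy in the gas phase, raises the barrier, counted from the separated molecules, by 3.5 kcal/mol. These three statements concern this one saddle point and give no ground for choosing among the levels.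

Now the barriers themselves, in the same order. The optimisation level yields a 4.0 kcal/mol barrier in electronic energy above the separated molecules at B3LYP-D3(BJ)/def2-SVP in the gas phase. The single points then give a 7.3 kcal/mol barrier in electronic energy above the separated molecules at M06-2X/6-31G(d)//B3LYP-D3(BJ)/def2-SVP in the gas phase. Next stands a 12.1 kcal/mol barrier in electronic energy above the separated molecules at M06-2X/def2-TZVP//B3LYP-D3(BJ)/def2-SVP in the gas phase. The series closes with a 7.5 kcal/mol barrier in electronic energy above the separated molecules at PBE0-D3(BJ)/def2-TZVP//B3LYP-D3(BJ)/def2-SVP in the gas phase.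

What does the ring closure return in energy once both bonds are made? The computed answer begins with a reaction energy of -49.2 kcal/mol in electronic energy between the separate, relaxed molecules of the two sides at B3LYP-D3(BJ)/def2-SVP in the gas phase. It continues with a reaction energy of -59.5 kcal/mol in electronic energy between the separate, relaxed molecules of the two sides at M06-2X/6-31G(d)//B3LYP-D3(BJ)/def2-SVP in the gas phase. Then comes a reaction energy of -50.8 kcal/mol in electronic energy between the separate, relaxed molecules of the two sides at M06-2X/def2-TZVP//B3LYP-D3(BJ)/def2-SVP in the gas phase. The remaining value is a reaction energy of -51.9 kcal/mol in electronic energy between the separate, relaxed molecules of the two sides at PBE0-D3(BJ)/def2-TZVP//B3LYP-D3(BJ)/def2-SVP in the gas phase.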